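The first reaction is `[H]/N=[C:5]1/[N:3]=[CH:8]C[C:11]1=C>>C=[C:11]1C[CH:8]1[N:3]=[C:5]=N`, and the second reaction is `CC1=N[NH:9][CH2:4][C:7](C)=C1>>[H]/[C-:4]=[NH+:9]/N=C(C)\C=[CH:7]\C`. Each arrow leads from one molecule to one molecule, and the numbers on the atoms mark those that take part in the change.

The first reaction starts from a five-membered ring of four carbon atoms and one nitrogen atom. Round the ring, C5 is bonded to N3, N3 is doubly bonded to C8, C8 is bonded to an unlabelled methylene carbon, that carbon is bonded to C11, and C11 closes the ring back to C5. Two other double bonds stand outside the ring: C5 bears an imine nitrogen with one hydrogen, and C11 bears a terminal methylene group. The hydrogens sit one on the imine nitrogen, one on C8, two on the ring methylene and two on the terminal methylene. That count comes to six bonds to hydrogen. Five carbon atoms and two nitrogen atoms make up the heavy-atom frame, and the drawing puts a formal charge on none of them. Four bonds change. C11-C8 forms across the ring, between two atoms that the ring methylene already links. C5-C11 breaks, and C5 leaves the ring. C5-N3 rises to a double bond, and C8-N3 drops to a single bond. The new three-membered ring holds C8, C11 and the methylene carbon between them, and C11 keeps its terminal methylene group. From C8 hangs a chain of three atoms: N3, then C5, then the nitrogen with the hydrogen, joined by two adjacent double bonds. This carbodiimide unit and the three-membered ring are what the product has and the reactant lacks. Every bond that forms or breaks in the rearrangement joins two carbon atoms. At the transition state the reacting atoms C5, N3, C8 and C11 form a ring of four atoms. All barriers here stand at ωB97M-V/def2-TZVP on geometries from B3LYP-D3(BJ)/def2-SVP in the gas phase; each barrier is counted from the minimum at the reactant end of the path. Zero-point and thermal terms come from a frequency calculation at B3LYP-D3(BJ)/def2-SVP, at 298.15 K. For the first reaction, in kcal/mol: 88.1 in electronic energy, 84.9 with zero-point energy, 85.2 as an enthalpy, 84.8 as a free energy (harmonic, 1 atm), 84.7 as a free energy (low modes after Grimme, 1 M).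

The second reaction starts from a six-membered ring of four carbon atoms and two neighbouring nitrogen atoms. Round the ring, a carbon with a methyl group is doubly bonded to an unlabelled nitrogen, that nitrogen is bonded to N9, N9 is bonded to the methylene carbon C4, C4 is bonded to C7, C7 carries the other methyl group and is doubly bonded to a carbon with one hydrogen, and that carbon closes the ring back to the starting carbon. N9 carries one hydrogen, C4 carries two, and H4 is one of these two. With three hydrogens on each methyl group and one on the ring carbon next to C7, the drawing holds ten bonds to hydrogen. Six carbon atoms and two nitrogen atoms make up the heavy atoms, all of them without formal charge. Four bonds change here as well. C4-H4 breaks, and C7-H4 forms, which carries H4 from C4 over to C7. C4-C7 breaks, and the six-membered ring opens. C4-N9 rises to a double bond. The product is an open chain. At one end stands C4 with a single hydrogen, doubly bonded to N9, which keeps its own hydrogen and its bond to the unlabelled nitrogen. Toward the other end stands C7, now carrying the former H4 beside its methyl group and still doubly bonded to its carbon neighbour. Both double bonds of the reactant stay where the drawing had them. New at the end are the chain in place of the ring and a pair of formal charges on neighbouring atoms, negative on C4 and positive on N9. Two of the bonds that form or break end at H4, and the remaining one joins two carbon atoms. At the transition state C4, C7 and H4 form a ring of three atoms, and C4-N9, one of the bonds that change, lies outside it. From electronic energy to free energy, the second reaction's barrier in kcal/mol reads 90.0 (electronic energy), 85.1 (zero-point energy added), 85.6 (enthalpy), 84.4 (free energy, harmonic, 1 atm), 84.4 (free energy, low modes after Grimme, 1 M).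

Both reactions open a ring at a carbon-carbon bond, and in both a carbon-nitrogen bond rises to a double bond. The first product holds a three-membered ring, while the second product holds none. The first drawing stays free of formal charges, while the second gains a pair of them. Moving the standard state from 1 atm to 1 M leaves both free-energy barriers as they are: in each reaction one species goes in and one saddle point comes out. The low modes' treatment after Grimme moves the first reaction's barrier by about -0.1 and the second's by about +0.1 kcal/mol in the last step, apart from the standard state.

The first reactant carries no methyl group; the second carries two. Counted off the drawings, the first reactant has three double bonds and so does its product, while the second reactant has two and its product three. Side by side, one or more of the bonds that form or break in the second reaction end at a hydrogen atom, in the first reaction none does; both start from one molecule and end as one; the two are paired because their electronic barriers lie within 5.0 kcal/mol, their heavy atoms within three, they share no molecule and are not of one class. The second reaction's barrier is the higher by 1.9 kcal/mol in electronic energy; in free energy (low modes after Grimme, 1 M) no more than 1.0 kcal/mol lies between the two. Zero-point energy changes the first reaction's barrier less the second's by +1.7, the step to enthalpy by -0.2, the step to free energy by +0.8 and the last step by -0.1 kcal/mol: +2.2 kcal/mol in all, from -1.9 kcal/mol in electronic energy to +0.3 kcal/mol in free energy (low modes after Grimme, 1 M); a plus raises the first reaction's barrier against the second's. Of the four steps zero-point energy moves the gap most; that step leads in 74 of every 100 pairs of this kind (a hydrogen at the changing bonds in one reaction alone; both from one molecule to one) drawn as this one is, computed alike, in which one step leads at all. Zero-point energy shifts the second reaction's barrier by -4.9 and the first reaction's by -3.2 kcal/mol; 1.7 kcal/mol lies between the two steps, and the lower one is the second reaction's. C4-H4 sits at the methylene carbon of the six-membered ring, between N9 and C7. The first reaction has six modes above 2,500 cm-1 in the reactant and six at the saddle point; the second has ten and nine; in both the first count equals the number of bonds to hydrogen atoms; C4-H4, the one bond to hydrogen that breaks in the second reaction, stands beside one such mode that is missing at its saddle point; the first reaction has no bond to hydrogen that breaks and keeps every such mode. Every hydrogen in both drawings sits on a carbon or a nitrogen atom, and for the stretches of those bonds and for everything else, the first reaction's zero-point step has +0.2 from the modes above 2,500 cm-1 and -3.4 kcal/mol from all other modes together, the second's -4.4 and -0.5 kcal/mol: the part of the modes above 2,500 cm-1 is the lower in the second reaction, by 4.6 kcal/mol. For the ring contraction and the ring opening, as in 79 of 100 pairs of this kind, the reaction with a hydrogen among the atoms whose bonds form or break has the lower zero-point step; this share is counted over all pairs of the kind, and asks only which zero-point step is the lower. Stretches of bonds to hydrogen make up the modes above 2,500 cm-1; the second reaction's saddle point has one such stretch fewer than the reactant, that of the bond to hydrogen that breaks, and that stretch's zero-point energy comes off the barrier; the modes above 2,500 cm-1 put 4.6 kcal/mol between the two zero-point steps, and all other modes together take back 2.9 kcal/mol of it.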